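`FC(F)(F)[C:2]#[N+:9][S-:7].C/[CH:1]=[N:6]/c1ccc(Cl)cc1>>C[C@H:1]1[S:7][N:9]=[C:2](C(F)(F)F)[N:6]1c1ccc(Cl)cc1`

`[CH:2]#[N+:9][S-:7].C/[CH:1]=[N:6]/c1ccc(Cl)cc1>>C[C@@H:1]1[S:7][N:9]=[CH:2][N:6]1c1ccc(Cl)cc1`

The two reactions shown share their class: either one, taken from left to right as drawn, is a 1,3-dipolar cycloaddition of a nitrile sulfide to an imine.

Both the trifluoromethyl member and the hydrogen member have the same imine on the left-hand side. In it, C1 bears a methyl group and is double-bonded to N6, and N6 bears a chlorophenyl group with the chlorine para to N6. Beside the imine stands a nitrile sulfide, a chain of three atoms, C2, N9 and S7, with a formal positive charge on N9 and a formal negative charge on S7. The right-hand side of each reaction is a single molecule with a five-membered ring and no formal charges. Its ring atoms, in sequence, are C1, S7, N9, C2 and N6. Two bonds form, C2-N6 and S7-C1. C2-N9, triple on the left-hand side, is a double bond on the right-hand side. N6-C1, double on the left-hand side, drops to a single bond. No pair of atoms bonded on the left-hand side comes apart on the right-hand side. One group is changed: the trifluoromethyl member has a trifluoromethyl group where the hydrogen member has a hydrogen atom. On the left-hand side this group sits on C2, the carbon end of the nitrile sulfide and an atom whose bonds change; on the right-hand side it sits on the same atom, the ring carbon between N6 and N9.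

The four numbers rest on the structures optimised at B3LYP-D3(BJ)/def2-SVP; for both members the reaction energy is taken between the separate, relaxed molecules of the two sides, right-hand side less left-hand side; reaction energies are ranked with their signs, the more negative being the lower, and not ranked at 1.0 kcal/mol or less apart; the four reaction energies are electronic energies, computed for the gas phase. The trifluoromethyl member's reaction energy at B3LYP/def2-SVP amounts to -36.8 kcal/mol, the hydrogen member's to -35.9 kcal/mol; with a difference of 0.9 kcal/mol no lower member is named. For the reaction energy at B3LYP-D3(BJ)/def2-SVP the calculation returns -47.1 kcal/mol for the trifluoromethyl member and -44.0 kcal/mol for the hydrogen member; the two differ by 3.1 kcal/mol, with the trifluoromethyl member the lower. On paper, the hydrogen member's reaction forwards and the trifluoromethyl member's backwards add up to an exchange, whose energy is the hydrogen member's reaction energy less the trifluoromethyl member's. As the level changes, the trifluoromethyl member's reaction energy shifts by -10.3 kcal/mol, the hydrogen member's by -8.1 kcal/mol: the difference goes from +0.9 kcal/mol to +3.1 kcal/mol, a change of 2.2 kcal/mol. Within the class (71 counted pairs from 58 reactions), 1.6 kcal/mol is the median size of a difference's change, 9.8 kcal/mol that of a reaction energy's shift; in eight pairs out of ten the change is 2.1 kcal/mol or less; ranking is possible at B3LYP/def2-SVP for 50 pairs: at B3LYP-D3(BJ)/def2-SVP the ranking comes out the same in 41, opposite in 2, too close to call in 7; this pair is one of the pairs counted for the class. In the case of one more pair from this class, carry the difference at B3LYP/def2-SVP over unchanged; eight times out of ten the difference at B3LYP-D3(BJ)/def2-SVP lies within 2.1 kcal/mol of that; of the 50 ranked pairs the ranking survives in 41; for a single reaction energy the median shift is 9.8 kcal/mol: at least twice a difference's 1.6 kcal/mol; agreement between the two settings is counted; the accuracy of either level is a separate matter. This pair: a change of 2.2 kcal/mol in the difference, outside the 2.1 kcal/mol that covers eight pairs in ten; the call is too close at B3LYP/def2-SVP; at B3LYP-D3(BJ)/def2-SVP the lower reaction energy belongs to the trifluoromethyl member.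

How often such an estimate holds was counted on some computed cases of the class; for further cases it may hold less often.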